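`COC(OC)[C:2]#[N+:1][N-:8][C:9](C)=[O:3]`

Start at C2. This carbon carries a dimethoxymethyl group, a carbon with two methoxy groups and one hydrogen, and it is drawn with a triple bond to N1. N1 bears a formal positive charge and is joined to N8, which bears a formal negative charge. On N8 sits an acetyl group: C9 carries a methyl group and is double-bonded to O3. O3 is the only oxygen in this chain of atoms; the other two oxygens belong to the methoxy groups.

The reaction as drawn is `COC(OC)[C:2]#[N+:1][N-:8][C:9](C)=[O:3]>>COC(OC)[c:2]1[n:1][n:8][c:9](C)[o:3]1`. The step drawn here, read from left to right, is a ring closure of an N-acyl nitrile imine to a 1,3,4-oxadiazole.

The product carries a ring of five atoms: two neighbouring nitrogens, one oxygen and two carbons. The dimethoxymethyl group and the methyl group stand on the two ring carbons, and nothing inside either group is drawn as changing. The new bond is C2-O3, which joins the two ends of the chain. In the drawing, C9-O3 drops to a single bond and N8-C9 rises to a double bond. C2 and N1 stay bonded to each other, now as ring neighbours, and their triple bond drops to a double bond. Both formal charges are gone on the right-hand side. That leaves several questions about the path, to be taken one at a time.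

Unless something else is named, an energy here is an electronic energy at B3LYP-D3(BJ)/def2-SVP in the gas phase, and a barrier is counted from the minimum at the reactant end of the path. By bond order is meant the Wiberg bond order in the IAO basis, by charge the IAO charge.

Where does the transition state lie? The transition state lies at 25% of the stretch of the path in which the bonds change. The atoms to look at there are C2 and O3. 25% into the stretch of the path in which the bonds change, the electronic energy at B3LYP-D3(BJ)/def2-SVP in the gas phase stands at 7.1 kcal/mol above the minimum at the reactant end of the path; C2-O3 is 2.33 Å long (bond order 0.21).

How far has the bond change come at that point? Judged by how far the bond change has come at the transition state, 15% (under 40% early, over 60% late), the transition state is early; the per cent of the stretch says where it lies on the way, which is another measure.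

How high is the transition state? The climb comes out as a 7.1 kcal/mol barrier in electronic energy above the minimum at the reactant end of the path at B3LYP-D3(BJ)/def2-SVP in the gas phase. Beside it stands a 5.1 kcal/mol barrier in electronic energy above the minimum at the reactant end of the path at ωB97M-V/def2-TZVP//B3LYP-D3(BJ)/def2-SVP in the gas phase. The path has a single stage.

At which point of the stretch is C2-O3 half changed? C2-O3 is half changed at 61% of the stretch of the path in which the bonds change.

Further along the stretch, the atoms to watch remain C2 and O3, the pair that the new bond joins. What do they look like near the close of the stretch? 96% into the stretch of the path in which the bonds change, the electronic energy at B3LYP-D3(BJ)/def2-SVP in the gas phase stands at 22.0 kcal/mol below the minimum at the reactant end of the path; C2-O3 is 1.47 Å long (bond order 1.00).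

The point at 96% of that stretch is not the path's end: its energy stands 12.0 kcal/mol above the minimum at the product end of the path. The step shows a reaction energy of -34.0 kcal/mol in electronic energy between the minima at the two ends of the path at B3LYP-D3(BJ)/def2-SVP in the gas phase. On the same geometries the more reliable ωB97M-V/def2-TZVP gives this step a reaction energy of -42.3 kcal/mol.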